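`CCC(=O)[N-:3][N+:4](C)=[CH2:5].C[C:6]#[C:2]CO>>CCC(=O)[N:3]1[N:4](C)[CH2:5][C:2](CO)=[C:6]1C`

`CCC(=O)[N-:3][N+:4](C)=[CH2:5].CO[C:2]#[C:6]C>>CCC(=O)[N:3]1[N:4](C)[CH2:5][C:2](OC)=[C:6]1C`

The two reactions shown share their class: either one, taken from left to right as drawn, is a 1,3-dipolar cycloaddition of an azomethine imine to an alkyne.

The hydroxymethyl member carries a hydroxymethyl group on C2 of the alkyne, the methoxy member a methoxy group there: that is the single change between the two drawings. On the left-hand side of each reaction stand two molecules. One is the same azomethine imine in both, with a propanoyl group on the negatively charged N3, a methyl group on the positively charged N4, and a methylene carbon, C5, double-bonded to N4. The other is the alkyne, with its triple bond between C2 and C6 and a methyl group on C6. On the right-hand side stands one molecule, and it holds a five-membered ring. In both members, the right-hand side has two bonds that the left-hand side lacks: the new bonds are C5-C2 and N3-C6. C5-N4 drops to a single bond, C2-C6 drops to a double bond, and the charges on N3 and N4 are gone. The changed group stands directly on C2, an atom whose bonds change, on both sides of both reactions. In the hydroxymethyl member it is joined to C2 through its carbon, in the methoxy member through its oxygen.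

A reaction energy is, for both members, the difference between the separate, relaxed molecules of the two sides, left-hand side subtracted from right-hand side; only the kind of energy changes; level and medium stay B3LYP-D3(BJ)/def2-SVP and the gas phase; neither kind of energy has structures of its own: structures and harmonic frequencies are those of B3LYP-D3(BJ)/def2-SVP; which member has the lower, that is the more negative, reaction energy is said only for differences above 1.0 kcal/mol; the zero-point-corrected energy of a molecule is its electronic energy together with what its harmonic vibrations hold at absolute zero.

In electronic energy, -65.2 kcal/mol is computed as the reaction energy of the hydroxymethyl member, -68.0 kcal/mol as that of the methoxy member: the methoxy member is lower in reaction energy by 2.8 kcal/mol.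

For the reaction energy in the zero-point-corrected energy the calculation returns -60.9 kcal/mol for the hydroxymethyl member and -63.9 kcal/mol for the methoxy member; the difference comes to 3.0 kcal/mol, and the lower value belongs to the methoxy member.

The methoxy member's reaction energy less the hydroxymethyl member's equals the energy of an exchange on paper, in which the methoxy member's reaction runs forwards and the hydroxymethyl member's backwards.

The hydroxymethyl member's reaction energy shifts by +4.3 kcal/mol between electronic energy and the zero-point-corrected energy; the methoxy member's shifts by +4.1 kcal/mol; the difference between the two changes by 0.2 kcal/mol, from -2.8 kcal/mol to -3.0 kcal/mol.

The count for this class covers 263 pairs built from 257 reactions: one reaction energy shifts by 4.4 kcal/mol and a pair's difference by 0.1 kcal/mol (median sizes); in eight pairs out of ten the difference changes by 0.3 kcal/mol at most; for the 197 pairs that can be ranked in electronic energy, the ranking in the zero-point-corrected energy is the same in 194, reversed in none and too close to call in 3; the pairs counted for the class include this pair.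

For one more pair from the class, the difference in electronic energy serves as the estimate in the zero-point-corrected energy, to within 0.3 kcal/mol eight times out of ten; the ranking is kept in 194 of 197 ranked pairs; a difference changes by 0.1 kcal/mol in the median, a reaction energy on its own shifts by 4.4 kcal/mol: at least twice as much; the 0.3 kcal/mol reflects how the differences scatter, not how accurate the harmonic treatment is.

Carried over unchanged, this pair's difference would be off by 0.2 kcal/mol, within the 0.3 kcal/mol allowed; in electronic energy as in the zero-point-corrected energy, the lower reaction energy belongs to the methoxy member.

How often such an estimate holds was counted on some computed cases of the class; for further cases it may hold less often.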